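`COC/[CH:4]=[CH:6]\[CH2:7][O:5][CH:2]=[CH2:1]`

Let us draw the ring on the board. Six atoms take part: C1, C2, O5, C7, C6 and C4, and at the transition state they close into a ring of six atoms in a boat shape. The starting material is `COC/[CH:4]=[CH:6]\[CH2:7][O:5][CH:2]=[CH2:1]`, an ether in which O5 carries a vinyl group, C2 and C1, on one side, and on the other side the methylene C7, which leads on to the double bond between C6 and C4. C4 in turn bears the methoxymethyl arm, which stays as it is throughout. The product is `COC[C@H:4]([CH2:1][CH:2]=[O:5])[CH:6]=[CH2:7]`.

We read the changes off the two drawings. C1-C4 forms, and this is the only new bond. O5-C7 breaks, and this is the only bond that is lost. Around them the multiple bonds shift by one place. C2-O5 rises to a double bond and gives the aldehyde. C7-C6 rises to a double bond and gives the terminal vinyl group. C1-C2 drops to a single bond. C6-C4 drops to a single bond, and C4 becomes a stereocentre.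

What is open? How high is the climb? Where on the path does the transition state lie? And do the making of the carbon-carbon bond and the breaking of the carbon-oxygen bond go hand in hand, or does one of them run in front?

We need two conventions to walk the path. On the energies: unless something else is named, an energy here is an electronic energy at B3LYP-D3(BJ)/def2-SVP in the gas phase, and a barrier is counted from the minimum at the reactant end of the path. On the bonds: the bond orders are of Wiberg's kind, in the IAO basis.

We start from the reactant end and keep our eyes on the two ends of the ring, the gap between C1 and C4 and the link between O5 and C7. On the way up, at 26% of the stretch of the path in which the bonds change the electronic energy at B3LYP-D3(BJ)/def2-SVP in the gas phase is 29.0 kcal/mol above the minimum at the reactant end of the path, with C1-C4 at 2.57 Å (bond order 0.14), O5-C7 at 1.80 Å (0.60).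

The next thing to look for is the top itself. In the calculation, the transition state comes at 40% of the stretch of the path in which the bonds change. The height of that top comes out as a 31.5 kcal/mol barrier in electronic energy above the minimum at the reactant end of the path at B3LYP-D3(BJ)/def2-SVP in the gas phase. A second functional on the same geometries gives a 37.5 kcal/mol barrier in electronic energy above the minimum at the reactant end of the path at ωB97M-V/def2-TZVP//B3LYP-D3(BJ)/def2-SVP in the gas phase.

Now we go over to the product side and look at the same two contacts again, asking what is left of the old link to oxygen and what has become of the new carbon-carbon contact. There, at 76% of the stretch of the path in which the bonds change the electronic energy at B3LYP-D3(BJ)/def2-SVP in the gas phase is 17.0 kcal/mol above the minimum at the reactant end of the path, with C1-C4 at 1.98 Å (bond order 0.73), O5-C7 at 2.31 Å (0.07).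

That leaves the question of the sequence, and we can put a mark on each bond separately. For the bond to oxygen, O5-C7 reaches half of its change at 34% of the stretch of the path in which the bonds change. For the new carbon-carbon bond, C1-C4 reaches half of its change at 56% of that stretch. As for the sequence as a whole, along the path O5-C7 changes before C1-C4.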